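Faced with `CC[C:8](C)=[N+:7]=[N-:4].CCOC(=O)C[C:9]#[CH:5]>>CCOC(=O)C[C:9]1=[CH:5][N:4]=[N:7][C@@:8]1(C)CC`, the forecaster reasoned that the diazo carbon C8 would be the nucleophilic end of the dipole. As drawn, from left to right, this step is a 1,3-dipolar cycloaddition of a diazo compound to an alkyne. Partner A is `CC[C:8](C)=[N+:7]=[N-:4]`, which bears N4, N7 and C8, and partner B is `[CH:5]#[C:9]CC(=O)OCC`, which bears C5 and C9.

The drawing settles the connectivity. C8 carries a methyl and an ethyl group, C9 carries a methylene group joined to the ester group, and C5 is the terminal alkyne carbon. C8-C9 and N4-C5 form in this step, and C8-N7 drops to a single bond. The product is a ring of five atoms: C8, C9, C5, N4 and N7. In that ring C9 and C5 are joined by a double bond, as are N4 and N7.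

The two alkyl groups on C8 were expected to raise its electron richness. The forecaster reasoned that the methylene group would cut the triple bond off from the ester. It concluded that the alkyne should behave as an unactivated terminal alkyne. The forecaster judged that the dipole and this alkyne would match only moderately. Joining C8 to C9 would set two substituted centres side by side. The forecaster argued that this should push the barrier somewhat above that of the other orientation. For the geometry, the forecaster expected C8-C9 to be the shorter of the two forming bonds, since the nucleophilic carbon should lead. The substitution at both ends of that bond was thought to lengthen it a little. The forecaster pictured both forming bonds as still remote from their final lengths and the partners as close to their starting shapes, and it concluded that the transition state should be early.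

The calculation begins with the form of the path, and the path has a single stage. The saddle point on that path has a single imaginary frequency of 435i cm-1, and there the reacting atoms form a ring of five atoms. Of the stretching of the two forming bonds in the imaginary mode, C8-C9 makes up 59%.

What are the distances between the partners at this point? The optimised structure has C8-C9 measuring 2.32 Å at the transition state; the forecast of 2.28 Å for C8-C9 turned out 0.04 Å too short, which counts as a hit. The other forming bond shows N4-C5 measuring 2.29 Å. The forecast of 2.42 Å for N4-C5 turned out 0.13 Å too long, which counts as a hit. The finished ring then has C8-C9 measuring 1.51 Å at the product end of the path and N4-C5 measuring 1.43 Å.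

Distances alone leave open how much bonding exists at the saddle point, and bond orders speak to that. By bond order is meant the Wiberg bond order in the IAO basis, by charge the IAO charge, at B3LYP-D3(BJ)/def2-SVP. The bond order of C8-C9 at the transition state, 0.27, and that of N4-C5, 0.26, are about the same. Inside the partners, the same structure has C8-N7 with a bond order of 1.29 at the transition state, C9-C5 with a bond order of 2.57 and N7-N4 with a bond order of 2.27. How far have the new bonds come along the path? C8-C9 has made 27% of its change in bond order, and N4-C5 has made 23% of its change in bond order. The two forming bonds have made 25% of their change in bond order on average, and the blind forecast that the transition state would be early holds: the saddle point is early.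

Which way does charge pass between the partners? In the calculation, partner A has given up 0.12 e of charge at the transition state, and partner B has taken up 0.12 e of charge at the transition state. The orbital energies of the separate molecules belong beside that. Partner A has the HOMO of partner A at -5.3 eV at B3LYP-D3(BJ)/def2-SVP and the LUMO of partner A at -1.0 eV at B3LYP-D3(BJ)/def2-SVP. Partner B has the HOMO of partner B at -7.3 eV at B3LYP-D3(BJ)/def2-SVP and the LUMO of partner B at -0.1 eV at B3LYP-D3(BJ)/def2-SVP. The gap from the HOMO of partner A to the LUMO of partner B at B3LYP-D3(BJ)/def2-SVP, 5.2 eV, is smaller than the gap from the HOMO of partner B to the LUMO of partner A at B3LYP-D3(BJ)/def2-SVP, 6.3 eV.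

That leaves the energies. What follows is electronic energy at ωB97M-V/def2-TZVP on geometries from B3LYP-D3(BJ)/def2-SVP in the gas phase, with each barrier counted from the complex of the two partners, wherever nothing else is named. The whole step comes out with a -56.2 kcal/mol reaction energy at ωB97M-V/def2-TZVP//B3LYP-D3(BJ)/def2-SVP in the gas phase, in electronic energy, between the minima at the two ends of the path. The cost of reaching the saddle point can be divided between the partners. The electronic distortion energy of partner B at B3LYP-D3(BJ)/def2-SVP in the gas phase, 11.3 kcal/mol, is smaller than that of partner A, 14.7 kcal/mol. The 14.7 kcal/mol of electronic energy to distort partner A, the 11.3 kcal/mol of electronic energy to distort partner B and the electronic interaction energy of -19.0 kcal/mol between them add up to the barrier of 7.0 kcal/mol in electronic energy above the separated molecules at B3LYP-D3(BJ)/def2-SVP in the gas phase. The climb over the saddle point comes to a barrier of 16.9 kcal/mol at ωB97M-V/def2-TZVP//B3LYP-D3(BJ)/def2-SVP in the gas phase, in electronic energy, above the complex of the two partners. The blind forecast of 21.0 kcal/mol for the barrier in electronic energy above the complex of the two partners at ωB97M-V/def2-TZVP//B3LYP-D3(BJ)/def2-SVP in the gas phase turned out 4.1 kcal/mol too high.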